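Two bonds have to be made in `CC(C)/[CH:2]=[S+:7]/[O-:4].Clc1cccc([CH:3]=[CH2:1])c1>>CC(C)[C@H:2]1[S:7][O:4][C@H:3](c2cccc(Cl)c2)[CH2:1]1`: C2-C1 and O4-C3. What has to give way for them? C2-S7 drops to a single bond, and C1-C3 drops to a single bond. Now read the labels on the left. C2 carries the isopropyl group and is double-bonded to S7, which holds O4. C3 carries the chlorophenyl ring, and C1 is the methylene end of the alkene. On the right you see a ring of five atoms: S7, O4, C3, C1 and C2. The step drawn here, read from left to right, is a 1,3-dipolar cycloaddition of a sulfine (a thiocarbonyl oxide) to an alkene.

At the saddle point the reacting atoms form a ring of five atoms, and the shape is exo. That saddle point and the minima on both sides were optimised at B3LYP-D3(BJ)/def2-SVP in gas phase, and every other level you meet today is a single point on those structures. What is open, then? How high is the barrier, what does the reaction energy come to, and how far do these numbers differ from level to level?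

One convention for all that comes: unless something else is named, an energy here is an electronic energy at B3LYP-D3(BJ)/def2-SVP in the gas phase, and a barrier is counted from the separated molecules. On the optimised structures themselves, the calculation gives a barrier in electronic energy above the separated molecules at B3LYP-D3(BJ)/def2-SVP in the gas phase that comes to 5.9 kcal/mol. For the whole step, the computed figure is a reaction energy of -43.8 kcal/mol in electronic energy between the separate, relaxed molecules of the two sides at B3LYP-D3(BJ)/def2-SVP in the gas phase.

Begin with the two levels that differ from the geometry's own level in the basis set alone. What does the first of them give you? You find a barrier in electronic energy above the separated molecules at B3LYP-D3(BJ)/6-31G(d)//B3LYP-D3(BJ)/def2-SVP in the gas phase that comes to 6.4 kcal/mol. Beside it stands a reaction energy of -42.5 kcal/mol in electronic energy between the separate, relaxed molecules of the two sides at B3LYP-D3(BJ)/6-31G(d)//B3LYP-D3(BJ)/def2-SVP in the gas phase. In electronic energy in the gas phase, the change from B3LYP-D3(BJ)/def2-SVP to B3LYP-D3(BJ)/6-31G(d)//B3LYP-D3(BJ)/def2-SVP moves the barrier, counted from the separated molecules, by 0.5 kcal/mol, which counts as about the same.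

And the second of these levels? Here you read a barrier in electronic energy above the separated molecules at B3LYP-D3(BJ)/def2-TZVP//B3LYP-D3(BJ)/def2-SVP in the gas phase that comes to 13.7 kcal/mol. The step as a whole has a reaction energy of -25.4 kcal/mol in electronic energy between the separate, relaxed molecules of the two sides at B3LYP-D3(BJ)/def2-TZVP//B3LYP-D3(BJ)/def2-SVP in the gas phase. In electronic energy in the gas phase, the change from B3LYP-D3(BJ)/def2-SVP to B3LYP-D3(BJ)/def2-TZVP//B3LYP-D3(BJ)/def2-SVP raises the barrier, counted from the separated molecules, by 7.8 kcal/mol.

Now turn to the two levels with another functional. The first of them, which has a new basis set as well, brings a barrier in electronic energy above the separated molecules at M06-2X/def2-TZVP//B3LYP-D3(BJ)/def2-SVP in the gas phase that comes to 17.0 kcal/mol. With it you get a reaction energy of -36.0 kcal/mol in electronic energy between the separate, relaxed molecules of the two sides at M06-2X/def2-TZVP//B3LYP-D3(BJ)/def2-SVP in the gas phase. In electronic energy in the gas phase, the change from B3LYP-D3(BJ)/def2-SVP to M06-2X/def2-TZVP//B3LYP-D3(BJ)/def2-SVP raises the barrier, counted from the separated molecules, by 11.1 kcal/mol.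

Last comes the level that keeps the basis set of the optimisation, with a barrier in electronic energy above the separated molecules at ωB97X-D/def2-SVP//B3LYP-D3(BJ)/def2-SVP in the gas phase that comes to 11.3 kcal/mol. For the whole step it has a reaction energy of -49.6 kcal/mol in electronic energy between the separate, relaxed molecules of the two sides at ωB97X-D/def2-SVP//B3LYP-D3(BJ)/def2-SVP in the gas phase. In electronic energy in the gas phase, the change from B3LYP-D3(BJ)/def2-SVP to ωB97X-D/def2-SVP//B3LYP-D3(BJ)/def2-SVP raises the barrier, counted from the separated molecules, by 5.4 kcal/mol.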